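At the reactant end of the path, before any bond has started to change, the structures are those on the left of this scheme: `CC/[CH:6]=[N+:8](\C)[CH2-:7].C1CC1[C:4]#[CH:3]>>CC[C@@H:6]1[N:8](C)[CH2:7][CH:3]=[C:4]1C1CC1`.

The step drawn here, read from left to right, is a 1,3-dipolar cycloaddition of an azomethine ylide to an alkyne.

In the ylide, C6 carries an ethyl group and one hydrogen and is double-bonded to N8. N8 bears a formal positive charge, a methyl group and C7. C7 is a methylene end with a formal negative charge. In the alkyne, C3 is the terminal carbon with its hydrogen, and C4 carries a ring of three carbons.

Reading across the arrow, two bonds form, C6-C4 and C7-C3, and a ring of five atoms closes: C6, C4, C3, C7 and N8. C6-N8 drops to a single bond. C4-C3, a triple bond on the left, stands as a double bond on the right. In the product, N8 keeps its methyl group and lies in the ring between C6 and C7, with no formal charge left on it or on C7. The ethyl group stays on C6, which is now a stereocentre, and the ring of three carbons stays on C4.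

With the changing bonds named, the questions can be put in turn. The setting, unless another is named: electronic energy, B3LYP-D3(BJ)/def2-SVP, the gas phase, with a barrier measured from the complex of the two partners. By bond order is meant the Wiberg bond order in the IAO basis.

Where on the path does the transition state lie? The transition state comes at 21% of the stretch of the path in which the bonds change. Look there at the atom pairs C6, C4 and C7, C3: at 21% of the stretch of the path in which the bonds change, the electronic energy at B3LYP-D3(BJ)/def2-SVP in the gas phase is 2.0 kcal/mol above the complex of the two partners, with C6-C4 at 2.59 Å (bond order 0.16), C7-C3 at 2.54 Å (0.19).

How far have the bond changes come at this transition state? Judged by how far the bond changes have come at the transition state, 15% on average (under 40% early, over 60% late), the transition state is early; the per cent of the stretch says where it lies on the way, which is another measure.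

How high is the barrier to reach it? The calculation finds a barrier that comes to 2.0 kcal/mol in electronic energy above the complex of the two partners at B3LYP-D3(BJ)/def2-SVP in the gas phase. Beside it stands a barrier that comes to 3.0 kcal/mol in electronic energy above the complex of the two partners at ωB97M-V/def2-TZVP//B3LYP-D3(BJ)/def2-SVP in the gas phase. The path has a single stage.

What do C6-C4 and C7-C3 look like on the far side of the transition state? At 51% of the stretch of the path in which the bonds change, the electronic energy at B3LYP-D3(BJ)/def2-SVP in the gas phase is 7.3 kcal/mol below the complex of the two partners, with C6-C4 at 2.27 Å (bond order 0.48), C7-C3 at 2.13 Å (0.57).

At 51% of that stretch the path is not yet at its end: the energy there lies 70.7 kcal/mol above the minimum at the product end of the path. The step as drawn comes with a reaction energy of -78.0 kcal/mol in electronic energy between the minima at the two ends of the path at B3LYP-D3(BJ)/def2-SVP in the gas phase.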